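The bonds that have to be made and broken lie between the labelled atoms of this reaction: `COC(=O)[C@]1(NC(C)=O)C[C@H:8]2[C:9](=O)[O:3][C@@H:7]1[CH:4]=[CH:1]2>>O=[C:9]=[O:3].COC(=O)[C@]1(NC(C)=O)C[CH:8]=[CH:1][CH:4]=[CH:7]1`. As drawn, from left to right, this step is a retro-Diels-Alder loss of carbon dioxide from the bicyclic adduct of a 2-pyrone and an alkene.

Which bonds are broken? C8-C9 breaks and C7-O3 breaks. No bond forms between atoms that were apart in the reactant: the changes elsewhere are changes of bond order between neighbours.

What is the reactant? It is a bridged lactone. A six-membered carbocycle runs through C8, C1, C4, C7, a quaternary carbon and a methylene carbon, with a double bond between C1 and C4. The lactone bridge spans this ring from C8 to C7: C8 is bonded to the carbonyl carbon C9, and C7 is bonded to the ring oxygen O3.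

What sits at the reacting atoms? C8 bears one hydrogen and is bonded to the methylene carbon. C7 bears one hydrogen and is bonded to the quaternary carbon, which carries a methyl ester group and an acetamido group. C1 and C4 each bear one hydrogen. C9 bears the carbonyl oxygen.

What is new in the products? The bridge departs as carbon dioxide, in which O3-C9 rises to a double bond. The carbocycle is now a cyclohexadiene: C8-C1 rises to a double bond, C4-C7 rises to a double bond, and C1-C4 drops to a single bond.

Barriers from the reactant at its lowest located minimum, in electronic energy, in the gas phase, on geometries optimised at B3LYP-D3(BJ)/def2-SVP. 30.2 kcal/mol at B3LYP/def2-SVP, 29.9 kcal/mol at B3LYP-D3(BJ)/def2-SVP: this step's barrier moves by -0.3 kcal/mol between the two. The 244 steps of its class computed alike show -0.3 kcal/mol in the median for that change, eight of ten between -0.7 kcal/mol and +0.2 kcal/mol: this step lies inside that span. A small median move, -0.3 kcal/mol: the allowance is what to mind; for a next step computed alike expect the barrier at B3LYP-D3(BJ)/def2-SVP within 0.5 kcal/mol of its barrier at B3LYP/def2-SVP plus the class's median: the sum lay that near in eight of ten or more of the steps counted. Left as it stands, this step's 30.2 kcal/mol at B3LYP/def2-SVP lies 0.3 kcal/mol from its barrier at B3LYP-D3(BJ)/def2-SVP; once the median is added the distance is 0.0 kcal/mol (the sum: 29.9 kcal/mol): within the allowance. This step is one of the 244 steps counted. This step's barrier is better taken from ωB97M-V/def2-TZVP, which on the same geometries gives 37.8 kcal/mol.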